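`[c:3]1([c:10]([cH:8]ccc1)-[c:4]1[c:6]2[cH:5]c(ccc2n(c(=O)[cH:7]1)C)[C@](c1ccc(cc1)Cl)(c1n(cnc1)C)OC)[F:9]`

The part that moves is the bond C4-C10, a single bond between a fluorophenyl ring and the nitrogen-containing ring of a quinolinone, whose nitrogen carries a methyl group and whose adjacent carbon carries a carbonyl oxygen: `[c:3]1([c:10]([cH:8]ccc1)-[c:4]1[c:6]2[cH:5]c(ccc2n(c(=O)[cH:7]1)C)[C@](c1ccc(cc1)Cl)(c1n(cnc1)C)OC)[F:9]`. No bond forms or breaks: this is the passage of two linked aromatic rings through a common plane. On the benzene ring of the quinolinone, several bonds from C4-C10, a stereogenic carbon holds a methoxy group, a chlorophenyl ring and a methylimidazole ring. That carbon makes the two faces of the quinolinone distinct. The neural network potential OrbMol v2 provided coordinates and energies. The fluorophenyl ring turns about C4-C10 as one unit, and the atoms on its edges sweep past those on the quinolinone. Around C4-C10, C7 bears a hydrogen, C6 belongs to a fused ring, C8 bears a hydrogen and C3 bears a fluorine. The hydrogen H5 stands on the ring carbon bonded to C6, at the edge of the quinolinone that faces the fluorophenyl ring.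

The drawing leaves several matters open. Which edge passes which in this rotation? How far does the twist unwind at the top? How tight do the contacts on each edge become? Do the bond C4-C10 and the angle beside it respond? What does the passage cost, and do the two minima share one energy?

In the flat form C6 lines up with C8, and C7 with C3. The passage with C6 facing C3 was not computed. At the top of the barrier the twist of one ring against the other comes to 14°; it is about 65° in the starting form and about 65° in the final form. At the top of the barrier the dihedral angle C6-C4-C10-C3 comes to 162°. Each edge then carries its own contact. Where C6 passes C8, H5···H8 closes to 1.62 Å at the top of the barrier. On the edge where C7 faces C3, the closest contact at the top of the barrier is H7···F9 at 2.01 Å. The bond and the angle beside it complete the geometry. C4-C10 is 1.49 Å in the starting form, 1.51 Å at the top of the barrier and 1.49 Å in the final form. In the starting form the angle C4-C10-C8 is 121°, at the top of the barrier 125°, in the final form 121°. The potential was fitted to ωB97M-V in def2-TZVPD. The energies belong to these same three geometries. The zero is the starting form, with gas-phase electronic energy. The fluorophenyl ring crosses a 16.8 kcal/mol barrier on its way out of the starting form. A single starting conformer underlies the barrier. Past the top, the ring settles into the final form. The second minimum sits 2.1 kcal/mol above the first. That leaves a return barrier of 14.7 kcal/mol.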